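Student: How high is the barrier for opening this ring by hydrogen transfer, and how close did a forecast from the drawings alone come?

Let us begin with what the forecaster could see. It had the drawn structures of both sides, the list of bonds that change, and the questions to be answered. It had no energy, no length and no bond order from any calculation.

The reactant is `C[C:6]1([OH:5])C[CH:7]=[CH:9][CH2:4]1`, a five-membered ring with one double bond, in which C6 carries a methyl group and a hydroxyl group. The product is `C[C:6](C[CH2:7][CH:9]=[CH2:4])=[O:5]`, an open chain with a ketone at one side and a terminal double bond at the other. Setting the two drawings side by side shows what must change. C7-H5 forms. O5-H5 breaks. C6-C4 breaks, and with it the ring opens. C6-O5 rises to a double bond, C4-C9 rises to a double bond, and C9-C7 drops to a single bond. The reacting atoms O5, H5, C7, C9, C4 and C6 make a ring of six atoms at the transition state.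

Now the reasoning of the forecast. The forecaster reasoned that all these changes would happen in one event with no intermediate. It thought that the methyl group on C6 would help the developing ketone and would weaken the ring bond that has to go. Against that, the forecaster argued that the hydroxyl group would have to reach over the ring to hand its hydrogen to C7, and that the five-membered ring would resist the six-centre arrangement. The forecaster judged the step to be costly in itself, since the bond from oxygen to hydrogen should be strong and the carbon-carbon bond would have to be largely broken before the carbonyl could pay back. On the geometry, the forecaster pictured the hydrogen between its two partners but closer to oxygen, with the old bond stretched and the new one expected to be long still. The forecaster assumed that bond breaking and bond forming would be balanced, so it concluded that the transition state would be central.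

Bond orders (Wiberg, IAO basis) and IAO charges are ours, at B3LYP-D3(BJ)/def2-SVP on the geometries of the data set of Grambow, Pattanaik and Green, as is any energy named at that level. The saddle point and the energies at ωB97X-D3/def2-TZVP are that set's own: electronic energies in the gas phase, each side as the set optimised it. The set checked that the motion of the imaginary mode fits the bonds that change, and it reports no path followed down from the saddle point.

Take the geometry before the energies. In the reactant the calculation gives O5-H5 at 0.96 Å in the reactant and C6-C4 at 1.55 Å. The saddle point shows C7-H5 at 1.64 Å and O5-H5 at 1.11 Å and C6-C4 at 2.45 Å at the transition state. For the new bond to hydrogen, the calculation gives C7-H5 at 1.09 Å in the product.

The bond orders describe the same picture in another currency. On the two breaking bonds: the bond order of C6-C4 at the transition state, 0.28, is smaller than that of O5-H5, 0.57. The forming bond has a bond order of 0.25 for C7-H5 at the transition state. Expressed as shares, C6-C4 stands at 71% of its change in bond order, and O5-H5 stands at 34% of its change in bond order. For the hydrogen's new partner, C7-H5 stands at 27% of its change in bond order. So bond breaking, chiefly that of C6-C4, runs ahead of bond forming, where the forecaster had expected a balance. Over the whole set, on average the three forming and breaking bonds stand at 44% of their change in bond order.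

Then the energies you asked about. The calculation gives a barrier of 67.1 kcal/mol above the reactant. Between the two sides it gives a reaction energy that comes to 3.7 kcal/mol. For the way back it gives a reverse barrier above the product that comes to 63.3 kcal/mol.

That leaves the verdicts, item by item. On the height of the climb: the blind forecast of 43.0 kcal/mol for the barrier came out 24.1 kcal/mol too low. On the forming bond: the blind forecast of 1.45 Å for C7-H5 at the transition state came out 0.19 Å too short. On the bond from oxygen to hydrogen: the forecast of 1.20 Å for O5-H5 came out 0.09 Å too long, which counts as a hit. On the look of the saddle point: the blind forecast that the transition state would be central holds: this is a central transition state.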